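Bonds to make and break, read off `C[C:7]#[N+:6][N-:3][C:8](C1CCC1)=[CH2:9]>>C[C:7]1=[N:6][N:3]=[C:8](C2CCC2)[CH2:9]1`: C7-C9, N3-C8, C8-C9 and C7-N6. As drawn, from left to right, this step is a 1,5-electrocyclisation of an N-vinyl nitrile imine.

Reactant as drawn: an open chain of five atoms, C7, N6, N3, C8 and C9, carrying one pair of formal charges. A methyl group sits on C7, and C7 is triple-bonded to N6. N6 carries the formal plus and N3, right next to it, the formal minus. Neither nitrogen has a substituent. N3 is singly bonded to C8, and C8 is double-bonded to C9, a methylene end. C8 also bears a cyclobutyl group, whose four-membered ring has none of the changing bonds in it. So the chain has two substituents, the methyl group on C7 and the cyclobutyl group on C8, and its two ends are C7 and C9.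

Now the changes. C7-C9 forms between those two chain ends, and it is the one new bond as drawn. N3-C8 rises to a double bond. C8-C9 drops to a single bond. C7-N6 drops from a triple to a double bond. Nothing leaves and nothing comes in: reactant and product have the same atoms.

The product is a neutral five-membered ring of three carbons and two adjacent nitrogens. C9 now bears two ring bonds and two hydrogens, and it is the ring methylene between C7 and C8. The formal charges are gone.

Gas phase, electronic energies, barriers from the reactant at its lowest located minimum; the geometries come from B3LYP-D3(BJ)/def2-SVP. At M06-2X/def2-TZVP this step's barrier is 18.4 kcal/mol, at ωB97M-V/def2-TZVP 14.6 kcal/mol: a move by -3.8 kcal/mol. Among the 100 steps of its class computed alike the median move is -4.1 kcal/mol; between -5.1 kcal/mol and -3.7 kcal/mol lie eight of ten: this step lies inside that span. Add the class's median to a barrier at M06-2X/def2-TZVP: in eight of ten or more of these steps the sum lay within 1.0 kcal/mol of the barrier at ωB97M-V/def2-TZVP; on a next step of the class allow for as much. On this step itself 18.4 kcal/mol with the median added gives 14.3 kcal/mol, 0.3 kcal/mol from the 14.6 kcal/mol at ωB97M-V/def2-TZVP: within that allowance; taken as it is, the barrier at M06-2X/def2-TZVP misses that at ωB97M-V/def2-TZVP by 3.8 kcal/mol; this step is itself among the 100 steps counted.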